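`[BH3-:7][NH3+:1].C/[N:8]=[CH:6]/c1ccoc1`

Two bonds have to be made here, H1-N8 and H7-C6, and two have to be broken, H1-N1 and B7-H7. You can find all four in the reaction as drawn, with the reacting atoms labelled: `[BH3-:7][NH3+:1].C/[N:8]=[CH:6]/c1ccoc1>>[BH2:7][NH2:1].C[NH:8][CH2:6]c1ccoc1`. As drawn, from left to right, this step is a transfer of two hydrogens from an amine borane to an imine.

Let us read the left side with care. In the amine borane, `[BH3-:7][NH3+:1]`, B7 and N1 are bonded to each other, and each carries three hydrogens. Nitrogen bears a formal plus charge, boron a formal minus charge. Of those six hydrogens, you need two: H1 on N1 and H7 on B7. Now the imine, `C/[N:8]=[CH:6]/c1ccoc1`. Its double bond joins C6 and N8. N8 carries a methyl group and no hydrogen. C6 carries one hydrogen and a ring. That ring has five atoms, four carbons and one oxygen, and you meet it again unchanged on the right side.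

What do you find on the right? The molecule `[BH2:7][NH2:1]` has two hydrogens on each of its two heavy atoms and no formal charges. In `C[NH:8][CH2:6]c1ccoc1`, the former H1 stands on N8 and the former H7 on C6, and C6-N8 drops to a single bond. Each hydrogen has changed its partner: H1 goes from one nitrogen to another, H7 from boron to carbon.

That much the structures tell you. Now for what they leave open. How many stages does the path have? Where on it does the transition state lie? How high is the barrier? And do the four bonds change together or one after the other?

We need two conventions for the walk. The level is B3LYP-D3(BJ)/def2-SVP in the gas phase and the energies are given in electronic energy, unless something else is named; a barrier is counted from the complex of the two partners. Also, by bond order is meant the Wiberg bond order in the IAO basis.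

Start from the reactant end and stop at a place worth a look. Which atom holds H1 there, and which holds H7? Read the four bonds side by side, each length with its bond order. At 25% of the stretch of the path in which the bonds change the electronic energy at B3LYP-D3(BJ)/def2-SVP in the gas phase is 14.5 kcal/mol above the complex of the two partners, with H1-N8 at 1.52 Å (bond order 0.22), H7-C6 at 1.82 Å (0.11), H1-N1 at 1.09 Å (0.68), B7-H7 at 1.24 Å (0.83).

Keep going toward the top. Where is it? The transition state lies at 39% of the stretch of the path in which the bonds change. And how would you class that place on the path? Judged by how far the bond changes have come, the transition state is early. How high is it? The climb comes out as a barrier in electronic energy above the complex of the two partners at B3LYP-D3(BJ)/def2-SVP in the gas phase that comes to 19.0 kcal/mol. Beside it stands a barrier in electronic energy above the complex of the two partners at ωB97M-V/def2-TZVP//B3LYP-D3(BJ)/def2-SVP in the gas phase that comes to 21.7 kcal/mol.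

Now the sequence. Follow H1, the hydrogen that passes from N1 to N8: H1-N1 is half changed at 40% of the stretch of the path in which the bonds change, and H1-N8 is half changed at 40% of that stretch. What about the balance within that pair at the top? At the transition state, H1-N1 and H1-N8 are about equally far along. Then follow H7, the hydrogen that passes from B7 to C6: B7-H7 is half changed at 49% of the stretch of the path in which the bonds change, and H7-C6 is half changed at 52% of that stretch. And the number of stages? The path has a single stage.

Now go on past the top, toward the far side of the stretch in which the bonds change. Look again at the same four bonds. Where does H1 stand now, and where does H7 stand? At 96% of the stretch of the path in which the bonds change the electronic energy at B3LYP-D3(BJ)/def2-SVP in the gas phase is 9.5 kcal/mol below the complex of the two partners, with H1-N8 at 1.02 Å (bond order 0.87), H7-C6 at 1.12 Å (0.85), H1-N1 at 1.99 Å (0.04), B7-H7 at 1.94 Å (0.07). Note that at 96% of that stretch the path is not yet at its end: the energy there lies 8.3 kcal/mol above the minimum at the product end of the path. The calculation gives a reaction energy in electronic energy between the minima at the two ends of the path at B3LYP-D3(BJ)/def2-SVP in the gas phase that comes to -17.8 kcal/mol.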